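Put yourself where the forecaster stood. It could see the two structures and which bonds change, and it knew the level and the medium, but it could see no number from the calculation. You can look at the same drawing: `COC(=O)c1ccc(/[N:2]=[C:4](\C)[O:3][C:1](C)=O)cc1>>COC(=O)c1ccc([N:2]([C:4](C)=[O:3])[C:1](C)=O)cc1`. As drawn, from left to right, this step is a Mumm rearrangement.

What do you read off the left side? C1 belongs to the acetyl group on O3. O3 sits on C4, and C4 carries a methyl group and a double bond to N2. N2 bears the benzene ring, and the methyl ester group stands para to it. Now look at the right side. C1 and C4 both sit on N2, and C4 carries a double bond to O3. So N2-C1 forms and O3-C1 breaks, while C4-O3 rises to a double bond and C4-N2 drops to a single bond.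

What would you make of that with no computer at hand? The forecaster pictured N2 attacking C1 through a tight cycle of N2, C4, O3 and C1. It reasoned that such a shift should be costly in the gas phase with no proton shuttle or solvent to assist it. The forecaster argued that the para ester group would make N2 a poorer nucleophile and push the barrier up somewhat. It also thought that a strong driving force toward the product should pull the barrier down slightly. The forecaster concluded that its estimate of the barrier should weigh the cost of the tight cycle and the deactivated nitrogen against that driving force. For the geometry, the forecaster reasoned that the cycle would keep both N2-C1 and O3-C1 short. The forecaster expected comparable progress in the two bonds, and it concluded that the transition state would be central.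

Now you can turn to the calculation, starting with the geometry. How long is N2-C1 at the saddle point? The path shows N2-C1 at 1.43 Å at the product end of the path, and the optimised saddle point has N2-C1 at 1.91 Å at the transition state. The forecast of 1.85 Å for N2-C1 was 0.06 Å too short, which counts as a hit.

Now the bond that breaks. The path opens with O3-C1 at 1.40 Å at the reactant end of the path, and the saddle point has O3-C1 at 1.78 Å at the transition state. The forecast of 1.75 Å for O3-C1 was 0.03 Å too short, which counts as a hit.

What does the rest of the transition state look like? For this question, note that bond orders are Wiberg bond orders in the IAO basis and charges are IAO charges, at B3LYP-D3(BJ)/def2-SVP. Take the oxygen: the path opens with O3 with a charge of -0.33 e at the reactant end of the path, and the saddle point has O3 with a charge of -0.42 e at the transition state. The migrating carbon starts as C1 with a charge of 0.54 e at the reactant end of the path and reaches the saddle point as C1 with a charge of 0.51 e at the transition state. The two bonds that form and break appear there as N2-C1 with a bond order of 0.40 and O3-C1 with a bond order of 0.46. Around C4, the same structure has C4-O3 with a bond order of 1.34 and C4-N2 with a bond order of 1.48. How far have the two main bonds travelled? N2-C1 has covered 38% of the way to its product bond order, and O3-C1 has covered 52% of the way to its product bond order. On average the two forming and breaking bonds stand at 45% of their change in bond order. The blind forecast that the transition state would be central holds: this is a central transition state.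

That leaves the energy. What follows is free energy (harmonic, 1 M) at ωB97M-V/def2-TZVP on geometries from B3LYP-D3(BJ)/def2-SVP in the gas phase wherever nothing else is named, with each barrier counted from the reactant at its lowest located minimum. The step as a whole comes with a -9.6 kcal/mol reaction energy in free energy (harmonic, 1 M) between the separate, relaxed molecules of the two sides at ωB97M-V/def2-TZVP//B3LYP-D3(BJ)/def2-SVP in the gas phase. And how high is the climb across the methods? On the geometries optimised at B3LYP-D3(BJ)/def2-SVP, the saddle point's and those of the minima on both sides, the barrier in free energy (harmonic, 1 M) above the reactant at its lowest located minimum in the gas phase comes to 18.5 kcal/mol at B3LYP-D3(BJ)/def2-SVP, 18.7 kcal/mol at B3LYP-D3(BJ)/6-31G(d), 23.8 kcal/mol at M06-2X/6-31G(d), 23.6 kcal/mol at M06-2X/def2-TZVP and 21.4 kcal/mol at ωB97M-V/def2-TZVP. The blind forecast of 32.0 kcal/mol for the barrier in free energy (harmonic, 1 M) above the reactant at its lowest located minimum at ωB97M-V/def2-TZVP//B3LYP-D3(BJ)/def2-SVP in the gas phase was 10.6 kcal/mol too high.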